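How high is the one barrier in this step? Here is the step as drawn: `N(C[CH:5]=[CH2:9])(c1[c:6]n(-c2cccc3c2cc(OC(C)C)cc3)nc1C(=O)N)C(=O)N>>c1ccc2ccc(cc2c1-n1[c:6]2[C@@H:5](CN(C(N)=O)c2c(n1)C(=O)N)[CH2:9])OC(C)C`. As drawn, the step is an attack of an aryl radical on an allyl group that makes a five-membered ring.

Begin with the radical carbon. C6 is a ring carbon of the pyrazole and carries the unpaired electron. One of its ring neighbours is the nitrogen bearing the isopropoxy-substituted naphthalene. The other is the carbon bearing the allyl nitrogen, and that nitrogen also carries a urea carbonyl. The remaining pyrazole carbon holds a carboxamide group. The alkene has two carbons: C5, the inner one, and C9, the terminal methylene. C5-C6 forms, and no bond breaks as drawn. C9-C5 becomes single, and C9 becomes a methylene radical attached to C5. In the product, a new five-membered ring shares an edge with the pyrazole.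

How close are C5 and C6 at the saddle? The calculation returns C5-C6 measuring 2.30 Å at the saddle, against C5-C6 measuring 1.51 Å at the path's product end. And how much has the alkene bond stretched? For this bond the optimised structures have C9-C5 of length 1.33 Å at the reactant end of the path, C9-C5 measuring 1.35 Å at the saddle and C9-C5 measuring 1.48 Å at the path's product end.

What does the step cost, and where does it end? Now the energies: counting starts at the starting minimum, in gas-phase electronic energy. The neural network potential OrbMol v2 produced both geometries and energies. This radical faces a barrier of 1.6 kcal/mol. The step as a whole has a reaction energy of -33.2 kcal/mol, between the minima at either end. The path was traced from one initial conformer. The potential was built to copy ωB97M-V with def2-TZVPD.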